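How far have the two new bonds come at the saddle point of `C[N:9]=[N+:1]=[N-:2].CCS(=O)(=O)[C:5]#[N:3]>>CCS(=O)(=O)[c:5]1[n:9](C)[n:1][n:2][n:3]1`, and how high is the climb to reach it?

As drawn, from left to right, this step is a 1,3-dipolar cycloaddition of an organic azide to a nitrile. Partner A is `C[N:9]=[N+:1]=[N-:2]`, which bears N1, N2 and N9, and partner B is `CCS(=O)(=O)[C:5]#[N:3]`, which bears N3 and C5.

Reading the drawing, two bonds form: N9-C5 and N2-N3. N9 bears the methyl group and C5 bears the ethylsulfonyl group, while N2 and N3 carry no substituent. The ring of the product has five atoms, four of them nitrogen. C5-N3 is drawn as a triple bond in partner B, and N1-N2 as a double bond in partner A. Three things are open. How long are the forming bonds at the saddle point, how far has each come, and which partner gives electrons?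

The optimised saddle point has a single imaginary frequency of 395i cm-1 and N9-C5 at 1.85 Å and N2-N3 at 2.35 Å at the transition state. The product end of the path has an N9-C5 distance of 1.35 Å at the product end of the path and an N2-N3 distance of 1.35 Å. By bond order is meant the Wiberg bond order in the IAO basis, by charge the IAO charge, at B3LYP-D3(BJ)/def2-SVP. How far has each bond come in these terms? The bond order of N9-C5 at the transition state, 0.44, is larger than that of N2-N3, 0.24. N9-C5 has covered 34% of the way to its product bond order at the transition state, and N2-N3 has covered 18% of the way to its product bond order. On average the two forming bonds stand at 26% of their change in bond order, with a synchronicity of 0.70 at the transition state. What of the two bonds drawn as multiple bonds? The transition state has a C5-N3 bond order of 2.49 at the transition state and an N1-N2 bond order of 2.22. The saddle point is early, and the path has a single stage.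

Now the electrons. The frontier orbitals come in here: the gap from the HOMO of partner A to the LUMO of partner B at B3LYP-D3(BJ)/def2-SVP, 5.8 eV, is smaller than the gap from the HOMO of partner B to the LUMO of partner A at B3LYP-D3(BJ)/def2-SVP, 8.3 eV. Partner A holds N9 with a charge of -0.29 e at the reactant end of the path and then N9 with a charge of -0.14 e at the transition state. Partner B holds N3 with a charge of -0.17 e at the reactant end of the path and then N3 with a charge of -0.30 e at the transition state.

How high is the climb to this saddle point? Barriers are counted from the complex of the two partners; unless something else is named they are given in enthalpy, in the gas phase, at M06-2X/def2-TZVP//B3LYP-D3(BJ)/def2-SVP. The calculation gives a barrier in enthalpy above the complex of the two partners at M06-2X/def2-TZVP//B3LYP-D3(BJ)/def2-SVP in the gas phase that comes to 20.3 kcal/mol. And where does the step end? The computed path closes with a -33.6 kcal/mol reaction energy in enthalpy between the minima at the two ends of the path at M06-2X/def2-TZVP//B3LYP-D3(BJ)/def2-SVP in the gas phase.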